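`C/[CH:3]=[CH:6]\C.N[O:9][CH:8]=O`

Let us draw the ring first: C3, C6, O9 and C8, the four reacting atoms that make up the ring at the saddle point. The alkene `C/[CH:3]=[CH:6]\C` brings C3 and C6. The other molecule, `N[O:9][CH:8]=O`, brings O9 and C8, which are bonded to each other at the start. Reading across to `C[C@H:3]([CH:8]=O)[C@@H:6](C)[O:9]N`, we see what has to happen. C3-C8 forms, and the formyl carbon ends up on the alkene carbon. C6-O9 forms, and the oxygen with its amino group lands on the neighbouring carbon. C8-O9 breaks, and C6-C3 drops to a single bond. Two molecules become one, and the link between O9 and C8 is traded for two links to the alkene carbons.

Now we need an energy, and with it a convention. For everything we write on the board from here on, barriers are counted from the separated molecules; unless something else is named they are given in electronic energy, in the gas phase, at B3LYP-D3(BJ)/def2-SVP. That is also the level at which the saddle point and the minima were optimised.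

How high is the barrier at the geometry's own level? For this step we get a 42.3 kcal/mol barrier in electronic energy above the separated molecules at B3LYP-D3(BJ)/def2-SVP in the gas phase.

What does the dispersion term contribute to that number? With the term left out, we write a 48.9 kcal/mol barrier in electronic energy above the separated molecules at B3LYP/def2-SVP//B3LYP-D3(BJ)/def2-SVP in the gas phase. Put as a shift, at B3LYP-D3(BJ)/def2-SVP, in electronic energy, the D3(BJ) dispersion term lowers the barrier, counted from the separated molecules, by 6.6 kcal/mol.

Next we change the level altogether. What does the barrier look like there? On the board goes a 50.9 kcal/mol barrier in electronic energy above the separated molecules at M06-2X/def2-TZVP//B3LYP-D3(BJ)/def2-SVP in the gas phase. Against our starting level, going from B3LYP-D3(BJ)/def2-SVP to M06-2X/def2-TZVP//B3LYP-D3(BJ)/def2-SVP, in electronic energy in the gas phase, raises the barrier, counted from the separated molecules, by 8.6 kcal/mol.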